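`O=C[C@@H]1[C@@H](C(F)(F)F)[C@H:9]2[CH:5]=[N:2][C@@H:1]1[N:7]=[N:4]2`

We start from the bonds that have to break, C9-N4 and N7-C1, in the step `O=C[C@@H]1[C@@H](C(F)(F)F)[C@H:9]2[CH:5]=[N:2][C@@H:1]1[N:7]=[N:4]2>>O=C[C@@H]1[C@@H](C(F)(F)F)[CH:9]=[CH:5][N:2]=[CH:1]1.[N:4]#[N:7]`. The step drawn here, read from left to right, is a retro-Diels-Alder loss of dinitrogen from the bicyclic adduct of an azine and an alkene. The reactant is bicyclic, and the ring that stays behind is six-membered. Written with its labels, the reactant is `O=C[C@@H]1[C@@H](C(F)(F)F)[C@H:9]2[CH:5]=[N:2][C@@H:1]1[N:7]=[N:4]2`. N7 and N4 form a two-atom bridge between C1 and C9. C1 is joined to N2 and to the carbon bearing the formyl group; C9 is joined to C5 and to the carbon bearing the trifluoromethyl group. Those two substituted carbons are bonded to each other, and C5 and N2 complete the ring through their double bond.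

Nothing new has to be joined in this step. Every other change is a change of order along a bond already drawn. C9-C5 rises to a double bond, C1-N2 rises to a double bond, and N2-C5 drops to a single bond. N4 and N7 leave as `N#N`, with a triple bond between them, and the ring remains as `O=C[C@@H]1[C@@H](C(F)(F)F)[CH:9]=[CH:5][N:2]=[CH:1]1`, with both substituted carbons as they were.

We fix our terms now, ahead of the walk along the path. The charges are IAO charges and the bond orders are of Wiberg's kind, in the IAO basis. Unless something else is named, an energy here is an electronic energy at B3LYP-D3(BJ)/def2-SVP in the gas phase, and a barrier is counted from the minimum at the reactant end of the path.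

The board holds C9-N4 and N7-C1 side by side. Do these two bonds change one after the other, or in the same motion? Along the path C9-N4 and N7-C1 change together. The path has a single stage.

We keep our eyes on C9-N4 and N7-C1 in the computed path: once 25% of the stretch of the path in which the bonds change lies behind, the electronic energy at B3LYP-D3(BJ)/def2-SVP in the gas phase has come to 7.3 kcal/mol above the minimum at the reactant end of the path; C9-N4 measures 1.84 Å (bond order 0.58), N7-C1 measures 1.78 Å (0.61). Where does the transition state lie? The transition state comes at 27% of the stretch of the path in which the bonds change. Does either of C9-N4 and N7-C1 stand further along there? C9-N4 and N7-C1 are about equally far along at the transition state. And how far along their way are the two breaking bonds at that point? Early or late is judged here by the bond orders: on average the two breaking bonds have come 38% of their way at the transition state (early under 40%, late over 60%), which makes it early; the place on the way, in per cent of the stretch, is a second measure. How high is the barrier? The calculation gives a barrier of 7.3 kcal/mol at B3LYP-D3(BJ)/def2-SVP in the gas phase, in electronic energy, above the minimum at the reactant end of the path. Beside it we set a barrier of 10.6 kcal/mol at ωB97M-V/def2-TZVP//B3LYP-D3(BJ)/def2-SVP in the gas phase, in electronic energy, above the minimum at the reactant end of the path.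

We go on along the computed path and read C9-N4 and N7-C1 again: once 52% of the stretch of the path in which the bonds change lies behind, the electronic energy at B3LYP-D3(BJ)/def2-SVP in the gas phase has come to 1.2 kcal/mol below the minimum at the reactant end of the path; C9-N4 measures 2.10 Å (bond order 0.25), N7-C1 measures 2.05 Å (0.26). At 52% of that stretch the path is not yet at its end: the energy there lies 32.1 kcal/mol above the minimum at the product end of the path. For the whole step the calculation finds a -33.3 kcal/mol reaction energy at B3LYP-D3(BJ)/def2-SVP in the gas phase, in electronic energy, between the minima at the two ends of the path.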